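`C/[N+:9]([O-:7])=[CH:1]/C1CC1.C[C:6]#[C:5]C(F)F`

You have two bonds to make today: C1-C5 and O7-C6. Nothing is drawn as broken outright. Here is the reaction: `C/[N+:9]([O-:7])=[CH:1]/C1CC1.C[C:6]#[C:5]C(F)F>>C[N:9]1[O:7][C:6](C)=[C:5](C(F)F)[C@H:1]1C1CC1`. The step drawn here, read from left to right, is a 1,3-dipolar cycloaddition of a nitrone to an alkyne.

Take the left-hand molecule with N9 in it. N9 carries a methyl group, a formal positive charge and O7, which carries the formal negative charge. A double bond joins N9 to C1, and C1 bears one hydrogen and the cyclopropyl ring. Now take the molecule with the triple bond between C5 and C6. C6 bears a methyl group, and C5 bears the difluoromethyl group. On the right of the arrow, C5 is bonded to C1 and C6 to O7. C1-N9 drops to a single bond. C5-C6 stands as a double bond in the new ring. N9 and O7 are bonded on both sides of the arrow, and N9, O7, C6, C5 and C1 make up a ring of five atoms. The formal charges are gone.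

You now have the structures in hand, so we can walk the path from the reactant end toward the product end. Two conventions come along with us. By bond order is meant the Wiberg bond order in the IAO basis. What follows is electronic energy at B3LYP-D3(BJ)/def2-SVP in the gas phase, with each barrier counted from the complex of the two partners, wherever nothing else is named.

Where does the transition state lie? The transition state comes at 43% of the stretch of the path in which the bonds change. Look at C1-C5 and O7-C6 at that point. Once 43% of the stretch of the path in which the bonds change lies behind, the electronic energy at B3LYP-D3(BJ)/def2-SVP in the gas phase has come to 16.7 kcal/mol above the complex of the two partners; C1-C5 measures 2.24 Å (bond order 0.29), O7-C6 measures 2.08 Å (0.32).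

How high is the barrier? The calculation returns a barrier of 16.7 kcal/mol at B3LYP-D3(BJ)/def2-SVP in the gas phase, in electronic energy, above the complex of the two partners, and beside it stands a barrier of 17.7 kcal/mol at ωB97M-V/def2-TZVP//B3LYP-D3(BJ)/def2-SVP in the gas phase, in electronic energy, above the complex of the two partners.

Is this transition state early or late? At the transition state the two forming bonds stand, on average, at 30% of their change in bond order; under 40% counts as early and over 60% as late, so it is early; the per cent of the stretch measures something else, the place on the way. Along the path the bonds change in one stage.

Now walk on toward the ring, and look again at the same two pairs of atoms, C1 with C5 and O7 with C6. Once 96% of the stretch of the path in which the bonds change lies behind, the electronic energy at B3LYP-D3(BJ)/def2-SVP in the gas phase has come to 24.2 kcal/mol below the complex of the two partners; C1-C5 measures 1.61 Å (bond order 0.92), O7-C6 measures 1.45 Å (0.98). The path goes on beyond the point at 96% of that stretch: the energy there is still 16.4 kcal/mol above the minimum at the product end of the path. Over the step as drawn, the calculation finds a reaction energy of -40.6 kcal/mol at B3LYP-D3(BJ)/def2-SVP in the gas phase, in electronic energy, between the minima at the two ends of the path.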